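Look at what is drawn on the board and start with the groups beside the reacting atoms. One partner is `O=C1CC[N+:2](=[CH2:4])[N-:8]1`, a five-membered ring. Its methylene end, C4, hangs on the positively charged N2. The negatively charged N8 is bonded to N2 on one side and to the ring carbonyl on the other. The second partner is `Fc1c(F)c(F)c([C:6]#[CH:7])c(F)c1F`, where C6 carries the pentafluorophenyl ring and C7 carries a hydrogen.

What can these two do? Two new bonds must form, and you have two ways of pairing the atoms. On the substituted carbon at carbon path, C4-C6 and N8-C7 form, as in `O=C1CC[N+:2](=[CH2:4])[N-:8]1.Fc1c(F)c(F)c([C:6]#[CH:7])c(F)c1F>>O=C1CC[N:2]2[CH2:4][C:6](c3c(F)c(F)c(F)c(F)c3F)=[CH:7][N:8]12`. On the substituted carbon at nitrogen path, C4-C7 and N8-C6 form, as in `O=C1CC[N+:2](=[CH2:4])[N-:8]1.Fc1c(F)c(F)c([C:6]#[CH:7])c(F)c1F>>O=C1CC[N:2]2[CH2:4][CH:7]=[C:6](c3c(F)c(F)c(F)c(F)c3F)[N:8]12`. On each path C4-N2 drops to a single bond and C6-C7 drops to a double bond.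

Now, what would you expect from the structures alone? The forecaster mistook C4 for the nucleophilic end of the ring, which in an azomethine imine like this one is the end nitrogen, N8. It reasoned, as part of the same mistake, that N8 would be the less nucleophilic end, because its lone pair would be partly shared with the carbonyl. The forecaster thought that the fluorinated ring would make C7 the electrophilic site, because that ring should stabilize negative charge developing at C6. From its mistaken premise about C4, the forecaster expected that the best orbital match would pair C4 with C7 and N8 with C6. The forecaster judged that the substituted carbon at nitrogen path would have the lower barrier. The forecaster thought that the two ends of the ring would not differ hugely in reactivity, and it guessed a figure for the gap on that ground.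

Unless something else is named, barriers are counted from the separated molecules and given in electronic energy, in the gas phase, at ωB97M-V/def2-TZVP//B3LYP-D3(BJ)/def2-SVP. As to the order of the two barriers, the blind forecast that the substituted carbon at nitrogen path would have the lower barrier holds: the barrier in electronic energy above the separated molecules at ωB97M-V/def2-TZVP//B3LYP-D3(BJ)/def2-SVP in the gas phase on the substituted carbon at carbon path, 7.5 kcal/mol, is higher than that on the substituted carbon at nitrogen path, 4.8 kcal/mol. The blind forecast of 2.0 kcal/mol for the gap by which the substituted carbon at nitrogen path would lie below the other, both barriers taken in electronic energy above the separated molecules at ωB97M-V/def2-TZVP//B3LYP-D3(BJ)/def2-SVP in the gas phase, came out 0.7 kcal/mol too small, which counts as a hit.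

Side by side, the barrier in electronic energy above the separated molecules at ωB97M-V/def2-TZVP//B3LYP-D3(BJ)/def2-SVP in the gas phase of the substituted carbon at nitrogen path lies 2.7 kcal/mol below that of the substituted carbon at carbon path, and the substituted carbon at nitrogen path is favoured over the substituted carbon at carbon path, of the paths computed.

So what do you find at the two transition states? How far have the new bonds come? Bond orders are Wiberg bond orders in the IAO basis, at B3LYP-D3(BJ)/def2-SVP. Begin with one path: C4-C6 has made 28% of its change in bond order at the transition state of the substituted carbon at carbon path, while N8-C7 has made 30% of its change in bond order. N8-C7 and C4-C6 are about equally far along at the transition state of the substituted carbon at carbon path.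

Now the other path: C4-C7 has made 37% of its change in bond order at the transition state of the substituted carbon at nitrogen path, while N8-C6 has made 14% of its change in bond order. C4-C7 is further along than N8-C6 at the transition state of the substituted carbon at nitrogen path.

Put the two saddle points next to each other and ask two questions. How evenly do the two bonds share the work? The synchronicity at the transition state of the substituted carbon at carbon path, 0.96, is larger than that at the transition state of the substituted carbon at nitrogen path, 0.55. And how far has each path come overall? The mean share of their change in bond order that the two forming bonds have made at the transition state of the substituted carbon at carbon path, 29%, and that at the transition state of the substituted carbon at nitrogen path, 26%, are about the same, and the transition state is early in both paths.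

What about the far end of each path? The products are `O=C1CCN2CC(c3c(F)c(F)c(F)c(F)c3F)=CN12` and `O=C1CCN2CC=C(c3c(F)c(F)c(F)c(F)c3F)N12`. The reaction energy in electronic energy between the separate, relaxed molecules of the two sides at ωB97M-V/def2-TZVP//B3LYP-D3(BJ)/def2-SVP in the gas phase on the substituted carbon at nitrogen path, -59.0 kcal/mol, is higher than that on the substituted carbon at carbon path, -60.8 kcal/mol.

And what do you see with the method used for the geometries? The barrier in electronic energy above the separated molecules at B3LYP-D3(BJ)/def2-SVP in the gas phase on the substituted carbon at carbon path, 3.2 kcal/mol, is higher than that on the substituted carbon at nitrogen path, -1.8 kcal/mol.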